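`[BH3-:3][NH3+:1].Cc1cccc([C:8](C)=[O:6])c1`

H1-O6 and H3-C8 have to form, and H1-N1 and B3-H3 have to break, in the reaction `[BH3-:3][NH3+:1].Cc1cccc([C:8](C)=[O:6])c1>>[BH2:3][NH2:1].Cc1cccc([C@@H:8](C)[OH:6])c1`. The step drawn here, read from left to right, is a transfer of two hydrogens from an amine borane to a carbonyl group.

The amine borane `[BH3-:3][NH3+:1]` consists of one boron atom, B3, and one nitrogen atom, N1, joined by a single bond, with three hydrogens on each of them. It is drawn with a formal negative charge on B3 and a formal positive charge on N1. H3 is one of the hydrogens on B3, and H1 is one of the hydrogens on N1. No carbon group stands on either atom: apart from each other, B3 and N1 carry hydrogens alone.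

The partner `C[C:8](=[O:6])c1cccc(C)c1` is a ketone. C8 is its carbonyl carbon, doubly bonded to O6, and it carries a methyl group and a benzene ring. Next to C8 therefore stand the methyl carbon and one ring carbon. The ring bears another methyl group, in the meta position to the ring carbon that holds C8. O6 is bonded to C8 alone.

In the step, H3 passes from B3 to C8: B3-H3 breaks and H3-C8 forms. H1 passes from N1 to O6: H1-N1 breaks and H1-O6 forms. C8-O6 drops to a single bond. The two hydrogens thus end up at the two atoms of the carbonyl group, one on each.

The boron-nitrogen product `[BH2:3][NH2:1]` keeps B3 and N1 joined, with two hydrogens remaining on each atom, and it is drawn with no formal charges. The other product, `Cc1cccc([C@@H:8](C)[OH:6])c1`, is a secondary alcohol. O6 and H1 now make up its hydroxyl group, and C8 holds four different groups: the former H3, the hydroxyl group, the methyl group and the substituted benzene ring. C8 is thereby a stereocentre, and the product is drawn as one configuration. The ring and both methyl groups appear unchanged on the product side, and none of their bonds stands among those that are made or broken.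

At B3LYP-D3(BJ)/def2-SVP in the gas phase: electronic energies, counted from the complex of the two partners; a bond's progress is the share made of its change in Wiberg bond order between the path's two ends. The barrier comes to 16.7 kcal/mol, the reaction energy to -10.4 kcal/mol. The saddle point has H1-O6 at 1.31 Å (bond order 0.34), H3-C8 at 1.41 Å (bond order 0.40), H1-N1 at 1.18 Å (bond order 0.55) and B3-H3 at 1.36 Å (bond order 0.52). 39%: so far, on the mean, the four forming and breaking bonds have come at the saddle point; over 235 steps of the class, computed alike, the median is 38%, and the middle eight tenths run from 34% to 40%: this step lies at the upper edge of that span, within a point of its end. Up to a reaction energy of -17.5 kcal/mol, their median, these steps make up the more downhill half, with saddle points at a median of 36%; the other half at 39%: in this class the bonds have come less far at the saddle points of the more downhill steps; this step is of the less downhill half. The 167 classes computed alike, cut in three by their median reaction energies: in the most downhill third (-107.9 kcal/mol to -35.0 kcal/mol) the classes' saddle points lie at a median of 26%, in the middle third at 39%, in the third at the uphill end (-7.8 kcal/mol to +38.4 kcal/mol) at 51%; this step's class, at -17.5 kcal/mol, is of the middle third; for related steps textbooks know this direction, the more downhill the earlier the saddle point, as the Hammond postulate. On a next step of this step's class allow for 4 points to either side of the class's median: eight of ten or more of its steps lie within that; less far the more downhill that next step is.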